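Start with the frontier orbitals, and with names for the two molecules: partner A is `O=[C:9]=[C:1](Cl)Cl`, which bears C1 and C9, and partner B is `[CH:5]#[C:4]C(=O)N(C)C`, which bears C4 and C5. The calculation places the HOMO of partner A at -6.5 eV at B3LYP-D3(BJ)/def2-SVP and the LUMO of partner A at -2.6 eV at B3LYP-D3(BJ)/def2-SVP. Partner B has the HOMO of partner B at -6.8 eV at B3LYP-D3(BJ)/def2-SVP and the LUMO of partner B at -0.9 eV at B3LYP-D3(BJ)/def2-SVP. What do these levels tell about the bonds? For that, the drawn step has to be read: `O=[C:9]=[C:1](Cl)Cl.CN(C)C(=O)[C:4]#[CH:5]>>CN(C)C(=O)[C:4]1=[CH:5][C:9](=O)[C:1]1(Cl)Cl`.

As drawn, from left to right, this step is a [2+2] cycloaddition of a ketene with an alkyne to a cyclobutenone.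

Two bonds must form, C1-C4 and C9-C5, and a four-membered ring closes. C1 carries two chlorine atoms and C9 the carbonyl oxygen. C4 carries the dimethylamide group and C5 a hydrogen. C1-C9 drops to a single bond, and C5-C4 drops to a double bond. Three things stay open. Do both new bonds grow at one pace? Which partner gives electrons? What does the bending of each partner cost?

One definition is needed here: by bond order is meant the Wiberg bond order in the IAO basis, by charge the IAO charge, at B3LYP-D3(BJ)/def2-SVP. The saddle point shows 2.87 Å for C1-C4 and 1.88 Å for C9-C5 at the transition state. The ring in the product has C1-C4 measuring 1.52 Å at the product end of the path and C9-C5 measuring 1.49 Å. The bond order of C9-C5 at the transition state, 0.42, is larger than that of C1-C4, 0.08. How far has each new bond come? C1-C4 has covered 8% of the way to its product bond order at the transition state, and C9-C5 has covered 41% of the way to its product bond order. Along the path C1-C4 lags behind C9-C5. Does a minimum separate the two bond formations? The path runs in two stages through a single transition state, with no minimum between them. Where on the way from reactants to product does this saddle point stand? The transition state is early, and on average the two forming bonds stand at 25% of their change in bond order at the transition state.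

Now the electrons. Two frontier pairings are open. The gap from the HOMO of partner A to the LUMO of partner B at B3LYP-D3(BJ)/def2-SVP, 5.6 eV, is larger than the gap from the HOMO of partner B to the LUMO of partner A at B3LYP-D3(BJ)/def2-SVP, 4.2 eV. Which way has charge actually moved? Partner B has given up 0.24 e of charge at the transition state, and partner A has taken up 0.24 e of charge at the transition state.

Energies come next: here the level is ωB97M-V/def2-TZVP//B3LYP-D3(BJ)/def2-SVP in the gas phase, energies are told in free energy (harmonic, 1 M) and a barrier is measured from the complex of the two partners, save where something else is named. Bending each partner into its saddle-point shape has a price: the electronic distortion energy of partner B at B3LYP-D3(BJ)/def2-SVP in the gas phase, 4.4 kcal/mol, is smaller than that of partner A, 21.2 kcal/mol. Set against it is an electronic interaction energy of -15.9 kcal/mol between the two distorted partners at the transition state at B3LYP-D3(BJ)/def2-SVP in the gas phase. How high is the climb? The calculation gives a barrier of 23.3 kcal/mol in free energy (harmonic, 1 M) above the complex of the two partners at ωB97M-V/def2-TZVP//B3LYP-D3(BJ)/def2-SVP in the gas phase. And where does the step end? It arrives at a -42.7 kcal/mol reaction energy in free energy (harmonic, 1 M) between the minima at the two ends of the path at ωB97M-V/def2-TZVP//B3LYP-D3(BJ)/def2-SVP in the gas phase.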